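The ring of atoms in which the bonds change stands in neither starting molecule of this reaction: `C[Si](C)(C)[N:6]=[N+:3]=[N-:9].CC(=O)[C:5]#[CH:4]>>CC(=O)[c:5]1[n:9][n:3][n:6]([Si](C)(C)C)[cH:4]1`.

The step drawn here, read from left to right, is a 1,3-dipolar cycloaddition of an azide to an alkyne.

Which atoms make up that ring? At the saddle point, the reacting atoms N6, N3, N9, C5 and C4 form a ring of five atoms.

What does the azide bring to it? The azide is a chain of three nitrogen atoms, N6, N3 and N9, with a trimethylsilyl group on N6. N6-N3 and N3-N9 are both drawn as double bonds. The formal positive charge stands on N3, in the middle of the chain, and the formal negative charge stands on N9.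

What does the alkyne bring? Its triple bond is C4-C5. C4 is the terminal carbon and bears one hydrogen. C5 bears an acetyl group, whose carbonyl carbon carries a methyl group and an oxygen.

Which bonds are new? Two bonds form, N6-C4 and N9-C5. They join the two ends of the nitrogen chain to the two alkyne carbons: N6, the nitrogen with the silicon on it, bonds to the carbon with the hydrogen, and N9, the terminal nitrogen, bonds to the carbon with the acetyl group.

Which bonds remain between the same atoms? Three do, and each changes in order: N6-N3, N3-N9 and C4-C5. No bond breaks in the reaction as drawn.

What is new in the product? It is a triazole, with a new ring of three nitrogen atoms and two carbon atoms. The trimethylsilyl group now stands on a ring nitrogen, and the formal charges of the azide are gone.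

In this class two molecules meet at the saddle point; level, geometries and harmonic frequencies: B3LYP-D3(BJ)/def2-SVP; ideal gases, 298.15 K, 1 atm each; barriers count from the separated molecules. From electronic to Gibbs free energy a barrier adds three changes: zero-point energy, thermal enthalpy, and entropy times minus the temperature. The barrier goes from 12.6 kcal/mol in electronic energy to 25.3 kcal/mol in free energy: by +12.7 kcal/mol. By itself the entropy term is +12.3 kcal/mol: two molecules that moved freely are one unit at the saddle point, and that motion is now vibration. Over 132 counted reactions of the class: a median of +12.4 kcal/mol, +11.5 kcal/mol to +14.1 kcal/mol for four in five; here it lies inside that range. For a further reaction of the class: its electronic barrier plus 12.4 kcal/mol, margin 1.7 kcal/mol: enough in at least four of five counted reactions. This reaction's own sum, 25.0 kcal/mol, misses the computed 25.3 kcal/mol by 0.3 kcal/mol: inside the margin.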